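The forecaster's first thought fell on this drawing: `C1(C)=CCCC(C)([C@H]1/C=C/[C:9](=O)/[CH:1]=[CH:5]/c1ccccc1C(F)(F)F)C.C(C[S-:4])O>>C(O)C[S:4][C@H:5](/[CH:1]=[C:9]([O-])\C=C\[C@H]1C(=CCCC1(C)C)C)c1c(cccc1)C(F)(F)F`. The forecaster had the drawings, the changing bonds, the method and the questions, and no number. This is a conjugate addition of a thiolate to an unsaturated carbonyl compound.

The negative charge stands on S4 in the reactants and on the oxygen at C9 in the product. The thiolate carries a hydroxyl group two carbons away from S4. The aryl ring on C5 bears a trifluoromethyl group in the ortho position. In the drawn product C5-S4 is a new bond, C1-C5 and the bond from C9 to oxygen drop to single bonds, and C9-C1 becomes double.

The forecaster reasoned that S4 should attack C5 and push charge through C1 onto the oxygen on C9. The forecaster judged the electrophile to be good. The carbonyl should be a strong acceptor, and the ortho trifluoromethyl group should make the aryl ring electron-poor. The forecaster mistakenly expected the resulting enolate to be well delocalized through the remaining vinyl unit, which is cross-conjugated at C9 and cannot share the charge. It expected the step to be exothermic or close to neutral in the gas phase. Attack should also break the conjugation between the aryl ring and the enone. The forecaster thought the thiolate a strong nucleophile in the gas phase. The forecaster pictured the partners stabilized by their contact ahead of reaction. Some of that contact would have to reorganize, and charge would have to shift from sulfur to oxygen. The forecaster concluded that a real barrier should remain. The forecaster expected an early transition state for an exothermic anionic addition. It reasoned that large sulfur should keep the forming C5-S4 bond long at the saddle point.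

Both energies and geometries were taken from OrbMol v2, which is a neural network potential. The potential imitates ωB97M-V with def2-TZVPD. Energies and geometries both carry a correction from a small network trained on similar steps at the potential's target DFT level. Barriers are counted from the complex of both partners, in gas-phase electronic energy.

The addition of the thiolate to the substrate comes with a barrier of 5.5 kcal/mol. The blind guess of 6.0 kcal/mol for the barrier came out 0.5 kcal/mol too high. The step also carries a 3.5 kcal/mol reaction energy, from start to end of the path. At this level, counted from the complex, the step is more uphill than the forecaster's guess of exothermic or close to neutral. Only one starting conformer and arrangement of the partners was followed.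

Now the bonds themselves. GFN2-xTB supplied the Wiberg bond orders and the charges. The saddle point shows C5-S4 with a bond order of 0.45 in the transition state, beside C1-C5 with a bond order of 1.38 and C9-C1 with a bond order of 1.25.

The new bond remains as the last question. The product has C5-S4 measuring 1.90 Å at the product end of the path, and the saddle point has C5-S4 at 2.25 Å in the transition structure. The guess of 2.45 Å for C5-S4 came out 0.20 Å too long. Not drawn is a hydrogen bond at all three points, from a hydroxyl hydrogen to S4. In one direction, forward or back, the barrier lies near the method's error. The saddle point lies below the separated partners.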